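What could be seen before any calculation, and what stayed hidden? The forecaster saw the reactant `CC(C)=[CH:5][C:6](=[O:7])[NH:9]O` and the two products, `[O+:7]#[C-:6]` and `CC(C)=[CH:5][NH:9]O`. It was also told which bonds change. No energy, no distance and no bond order was in view.

The drawn structures already fix the bookkeeping. C6 is bonded to C5, to N9 and to O7. C6-C5 breaks and N9-C6 breaks, and C6 departs with O7. N9-C5 forms, so the alkenyl carbon ends on the nitrogen that carries the hydroxyl group. C5, C6 and N9 make up a three-membered ring at the saddle point, and O7 stands outside that ring.

How high would the barrier be? The forecaster reasoned that two strong bonds to the carbonyl carbon are given up in a single step inside a tight three-membered arrangement. It expected the barrier to be high on that ground. The forecaster thought that an alkenyl group migrates more readily than a saturated one, and that this would take something off the height.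

How stretched would the breaking bonds be? The forecaster pictured C5 as well detached from C6 at the saddle point. It expected the bond from nitrogen to the carbonyl carbon to be stretched less, because the departing fragment should take shape only once the migrating carbon has bridged.

Where on the path would the saddle point lie? The forecaster reasoned that the departing fragment should be almost complete, and that the new bond to nitrogen should be substantially made, before the system lets go. It expected a late transition state.

Now the calculation, and geometry comes before energy. What has to be known about C6-C5 is its length at both places. The optimised reactant has a C6-C5 distance of 1.47 Å at the reactant end of the path, and the saddle point has a C6-C5 distance of 1.69 Å at the transition state. On this bond, the forecast of 1.98 Å for C6-C5 was 0.29 Å too long.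

The same question goes to the second breaking bond. The path starts from an N9-C6 distance of 1.37 Å at the reactant end of the path and reaches an N9-C6 distance of 1.51 Å at the transition state. The forecast of 1.80 Å for N9-C6 was 0.29 Å too long.

What of the bond that forms? The computed saddle point shows an N9-C5 distance of 1.70 Å, against an N9-C5 distance of 1.41 Å at the product end of the path.

Lengths alone do not tell how much bonding is left, and bond orders are the next thing to ask for. A word on definitions is due here: the charges are IAO charges and the bond orders are of Wiberg's kind, in the IAO basis, at B3LYP-D3(BJ)/def2-SVP. The saddle point has N9-C5 with a bond order of 0.60 at the transition state, C6-C5 with a bond order of 0.65 and N9-C6 with a bond order of 0.89. Outside the ring stands C6-O7 with a bond order of 1.68.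

How much of each bond's change do these values represent? For the forming bond, N9-C5 has made 55% of its change in bond order. For the two breaking bonds, C6-C5 has made 38% of its change in bond order, and N9-C6 has made 26% of its change in bond order. Over the ring as a whole, on average the three forming and breaking bonds stand at 40% of their change in bond order. The calculation also finds that the path runs in one stage, with a synchronicity of 0.81 at the transition state. As to the place of the saddle point on the path, the blind forecast that the transition state would be late does not hold: this is an early transition state.

Does charge move within the ring? The carbonyl carbon goes from C6 with a charge of 0.39 e at the reactant end of the path to C6 with a charge of 0.14 e at the transition state. The migrating carbon goes from C5 with a charge of -0.23 e at the reactant end of the path to C5 with a charge of -0.08 e at the transition state.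

Only the energies remain, and they need a convention: unless something else is named, an energy here is an electronic energy at ωB97M-V/def2-TZVP on geometries from B3LYP-D3(BJ)/def2-SVP in the gas phase, and a barrier is counted from the minimum at the reactant end of the path. Between the ends, the calculation gives a reaction energy in electronic energy between the minima at the two ends of the path at ωB97M-V/def2-TZVP//B3LYP-D3(BJ)/def2-SVP in the gas phase that comes to 22.0 kcal/mol. The climb to the saddle point comes out as a barrier of 94.6 kcal/mol in electronic energy above the minimum at the reactant end of the path at ωB97M-V/def2-TZVP//B3LYP-D3(BJ)/def2-SVP in the gas phase. Against that height, the blind forecast of 64.0 kcal/mol for the barrier in electronic energy above the minimum at the reactant end of the path at ωB97M-V/def2-TZVP//B3LYP-D3(BJ)/def2-SVP in the gas phase was 30.6 kcal/mol too low.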